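`O=[C:2]1[CH:4]=[C:3](c2ccccc2)[C@H:9]1c1cccnc1`

Which bonds have to be made and broken among C2, C4, C3 and C9? Read them off the reaction as drawn: `O=[C:2]1[CH:4]=[C:3](c2ccccc2)[C@H:9]1c1cccnc1>>O=[C:2]=[CH:4]/[C:3](c1ccccc1)=[CH:9]/c1cccnc1`. As drawn, from left to right, this step is an electrocyclic ring opening of a cyclobutenone to a vinylketene.

Take the reactant, `O=[C:2]1[CH:4]=[C:3](c2ccccc2)[C@H:9]1c1cccnc1`, and you find a four-membered ring of C2, C4, C3 and C9. What does each of these atoms carry? C2 is the carbonyl carbon, double-bonded to oxygen and singly bonded to C4 and C9. C4 bears one hydrogen and is double-bonded to C3, which bears the phenyl group. C9 bears one hydrogen and a pyridine ring, attached through a ring carbon that stands one carbon away from the nitrogen, and C9 is the one stereocentre drawn.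

Which bond is lost? C2-C9 breaks, and the four-membered ring opens there. Does a bond form between two atoms that had none? No: the other three changes all lie in bonds already present. C2-C4 rises to a double bond. C3-C9 rises to a double bond. C4-C3 drops to a single bond. Does anything enter or leave? Nothing does, and you can check that the two drawn structures are isomers. No bond inside the phenyl group or the pyridine ring changes.

What is new in the product, `O=[C:2]=[CH:4]/[C:3](=[CH:9]/c1cccnc1)c1ccccc1`? It is an open chain. C2 now bears just two neighbours, the oxygen and C4, each through a double bond. C9 has become an alkene carbon, bearing its hydrogen and the pyridine ring, and its stereocentre is gone.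

Geometries from B3LYP-D3(BJ)/def2-SVP; on them electronic energies in the gas phase, barriers from the minimum at the reactant end of the path. At B3LYP-D3(BJ)/def2-SVP this step's barrier is 20.0 kcal/mol, at B3LYP-D3(BJ)/def2-TZVP 18.7 kcal/mol: a move by -1.3 kcal/mol. Over 95 steps of the class, computed alike, that change has a median of -1.4 kcal/mol; its middle eight tenths run from -1.9 kcal/mol to -1.1 kcal/mol: this step lies inside that span. A next step of this class computed alike: its barrier at B3LYP-D3(BJ)/def2-SVP plus the class's median, give or take 0.5 kcal/mol, is what to expect at B3LYP-D3(BJ)/def2-TZVP: it held in eight of ten or more of these steps. This step's own sum, 18.6 kcal/mol, misses its barrier at B3LYP-D3(BJ)/def2-TZVP by 0.1 kcal/mol: within the allowance; with nothing added the two barriers lie 1.3 kcal/mol apart; this step is itself among the 95 steps counted.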